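`C/C(C1CCC1)=[C:3]1/[CH2:1][C:9](=O)[O:5]1`

C1-C3 and C9-O5 are the two bonds that have to break in `C/C(C1CCC1)=[C:3]1/[CH2:1][C:9](=O)[O:5]1>>CC(C1CCC1)=[C:3]=[O:5].O=[C:9]=[CH2:1]`, and no connection is made between atoms that were not already joined. These two bonds lie on opposite sides of the four-membered ring of the reactant. As drawn, from left to right, this step is a [2+2] cycloreversion of a 4-alkylidene beta-lactone to two ketenes.

The ring of the reactant runs from C3 through C1 and C9 to O5, and O5 closes it back onto C3. C1 is a methylene carbon, carrying two hydrogens and joined to C3 and to C9. C9 is the lactone carbonyl carbon: it carries an oxygen outside the ring and is joined to the ring oxygen, O5. C3 carries the alkylidene group, a double bond to a carbon outside the ring, and that carbon bears a methyl group and a cyclobutyl group. Both of these groups sit two bonds away from the ring at C3, whereas C1 and C9 carry nothing beyond what has just been named.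

Breaking the two opposite ring bonds divides the ring into two pairs of atoms, C1 with C9 and C3 with O5, so two molecules result. In `[CH2:1]=[C:9]=O`, C1-C9 rises to a double bond, which leaves C1 as a methylene end and C9 bearing its carbonyl oxygen. In `CC(=[C:3]=[O:5])C1CCC1`, O5-C3 rises to a double bond, and C3 now bears two double bonds, one to O5 and one to the carbon with the methyl and cyclobutyl groups.

Geometries from B3LYP-D3(BJ)/def2-SVP; on them electronic energies in the gas phase, barriers from the reactant at its lowest located minimum. This step's barrier is 52.8 kcal/mol at B3LYP/def2-SVP and 51.5 kcal/mol at B3LYP-D3(BJ)/def2-SVP: it moves by -1.3 kcal/mol. The 55 steps of its class computed alike show -1.3 kcal/mol in the median for that change, eight of ten between -1.8 kcal/mol and -0.9 kcal/mol: this step lies inside that span. In eight of ten or more of these steps the class's median, added to the barrier at B3LYP/def2-SVP, gave the barrier at B3LYP-D3(BJ)/def2-SVP to within 0.5 kcal/mol: on a next step of the class computed alike allow for that much. For this step too the sum came within the allowance: 51.5 kcal/mol, 0.0 kcal/mol from its barrier at B3LYP-D3(BJ)/def2-SVP; taken as it is, the barrier at B3LYP/def2-SVP misses that at B3LYP-D3(BJ)/def2-SVP by 1.3 kcal/mol; this step is itself among the 55 steps counted.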